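What changes in this molecule when it closes up, and what can I carry over from its barrier to the next step of the same class?

Begin with the groups on and next to the reacting atoms in the reaction as drawn, `COC(=O)[C:1](/[CH:4]=[N:5]/Cc1ccccc1)=[N+:8]=[N-:6]>>COC(=O)[c:1]1[cH:4][n:5](Cc2ccccc2)[n:6][n:8]1`. As drawn, from left to right, this step is a ring closure of an alpha-diazoimine to a 1,2,3-triazole.

Atom C1 carries a methyl ester group and is doubly bonded to N8, the central nitrogen of the diazo unit. N8 bears the formal positive charge, and the terminal nitrogen N6 bears the formal negative charge. The third neighbour of C1 is C4, a carbon with one hydrogen, and C4 is doubly bonded to the imine nitrogen N5. On its other side, N5 carries a benzyl group.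

Now read along the chain from N5 through C4, C1 and N8 to N6. You pass five atoms, and the two nitrogens at its ends are unbonded in the reactant. The bond that forms is N5-N6, which closes the chain into a five-membered ring. N5-C4 and C1-N8 drop to single bonds, and C4-C1 gains double-bond character. The new ring holds three nitrogens and two carbons, with the ester group on C1, the hydrogen on C4 and the benzyl group on N5, which is now bonded to both C4 and N6. The product carries no formal charges.

Counted from the reactant at its lowest located minimum: electronic energies, gas phase, geometries from B3LYP-D3(BJ)/def2-SVP throughout. From M06-2X/def2-TZVP to ωB97M-V/def2-TZVP this step's barrier goes from 11.6 kcal/mol to 9.2 kcal/mol: by -2.4 kcal/mol. The median move among 92 steps of its class computed alike is -2.4 kcal/mol; between -3.0 kcal/mol and -2.0 kcal/mol fall eight of ten moves: this step lies inside that span. What carries over to a next step computed alike is the barrier at M06-2X/def2-TZVP plus the class's median, with an allowance of 0.6 kcal/mol, as an estimate of the barrier at ωB97M-V/def2-TZVP: among the steps counted the allowance covered eight of ten or more. Left as it stands, this step's 11.6 kcal/mol at M06-2X/def2-TZVP lies 2.4 kcal/mol from its barrier at ωB97M-V/def2-TZVP; the sum with the median is 9.2 kcal/mol, 0.0 kcal/mol the distance left: within the allowance. This step is itself among the 92 steps counted.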